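`C/[N:1]=[C:8](\c1cccc(Cl)c1)[O:2][C:7](C)=O`

N1-C7 has to form and O2-C7 has to break in `C/[N:1]=[C:8](\c1cccc(Cl)c1)[O:2][C:7](C)=O>>C[N:1]([C:8](c1cccc(Cl)c1)=[O:2])[C:7](C)=O`: what does that make of the molecule on each side?

As drawn, from left to right, this step is a Mumm rearrangement.

One molecule stands on each side, with the same atoms in both, and neither structure carries a formal charge. On the left is an isoimide, an open chain whose only ring is the chlorophenyl ring. C8 carries that ring, with the chlorine meta to C8, and it has a double bond to N1 and a single bond to O2. N1 bears a methyl group as its one further partner. O2 links C8 to C7, and C7 is the carbon of an acetyl group, with a methyl group and a doubly bonded oxygen of its own.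

On the right is an imide. C7 passes from O2 to N1: the new bond is N1-C7, and O2-C7 is lost. O2 now has C8 as its only partner, and C8-O2 rises to a double bond. C8-N1 drops to a single bond. N1 has three single bonds to carbon, one each to its methyl group, to C7 and to C8. Two carbonyl groups stand on this nitrogen, the acetyl group through C7 and the chlorobenzoyl group through C8.

A reaction energy is the difference between the reactant and the product, each at its lowest located minimum; electronic energies in the gas phase are used throughout; the geometries come from B3LYP-D3(BJ)/def2-SVP and stay the same at both levels.

For this step the calculation gives a reaction energy of -18.6 kcal/mol at B3LYP-D3(BJ)/def2-SVP and of -16.2 kcal/mol at B3LYP-D3(BJ)/def2-TZVP; that is a shift of +2.4 kcal/mol.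

In this class, with 147 steps counted, the median shift is +2.1 kcal/mol and eight of ten fall between +1.2 kcal/mol and +2.8 kcal/mol; this step is among those counted and lies inside that span.

For a further step of this class, the reaction energy at B3LYP-D3(BJ)/def2-TZVP is estimated as the one at B3LYP-D3(BJ)/def2-SVP plus 2.1 kcal/mol, give or take 0.9 kcal/mol, as far as that span reaches from the median; what the margin covers is the shift's spread among the counted steps, not the error of either level.

Applied to this step, the rule turns -18.6 kcal/mol into -16.5 kcal/mol (plus 2.1 kcal/mol), where B3LYP-D3(BJ)/def2-TZVP gives -16.2 kcal/mol; 0.3 kcal/mol apart, inside the margin.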